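Note to self, so I can pick this step up again later without rereading everything.

As drawn: `COC(=O)C[N:7]=[N+:2]=[N-:3].FC(F)[C:1]#[CH:5]>>COC(=O)C[n:7]1[n:2][n:3][cH:5][c:1]1C(F)F`. N7, at one end of the azide chain, carries a methylene group, and that methylene carries the methyl ester group. N3 is the other terminal nitrogen and bears no substituent, with N2 between the two. N2 carries the formal positive charge and N3 the formal negative charge. On the alkyne, C1 bears the difluoromethyl group and C5 bears a hydrogen. Two new bonds have to form: N7-C1 and N3-C5. So the substituted nitrogen ends up joined to the substituted carbon, and the difluoromethyl group stands on the ring carbon next to N7 in the product. The product as drawn holds a five-membered ring, and neither formal charge remains in it. As drawn, from left to right, this step is a 1,3-dipolar cycloaddition of an azide to an alkyne.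

The saddle point and the minima on both sides of it were optimised at B3LYP-D3(BJ)/def2-SVP in gas phase. Every other level here is a single point on those structures. That leaves plain questions. How high is the barrier at the geometry's own level? What does going to each of the other two levels do to that number, and in which direction? And what happens to the reaction energy across the same three levels? Whatever comes out is a statement about these levels and this one saddle point. Read every energy as electronic energy at B3LYP-D3(BJ)/def2-SVP in the gas phase unless the sentence names something else, and every barrier as measured from the separated molecules.

Shifts come ahead of the barriers themselves. The calculation says that in electronic energy in the gas phase, the change from B3LYP-D3(BJ)/def2-SVP to B3LYP/6-31G(d)//B3LYP-D3(BJ)/def2-SVP raises the barrier, counted from the separated molecules, by 5.6 kcal/mol. For the other single point, in electronic energy in the gas phase, the change from B3LYP-D3(BJ)/def2-SVP to B3LYP-D3(BJ)/def2-TZVP//B3LYP-D3(BJ)/def2-SVP raises the barrier, counted from the separated molecules, by 5.7 kcal/mol.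

And the barriers themselves, level by level? In the calculation, keeping the structures of the saddle point and of the minima on both sides as B3LYP-D3(BJ)/def2-SVP gave them, the barrier in electronic energy above the separated molecules in the gas phase is 7.6 kcal/mol at B3LYP-D3(BJ)/def2-SVP, 13.2 kcal/mol at B3LYP/6-31G(d) and 13.3 kcal/mol at B3LYP-D3(BJ)/def2-TZVP.

Now the reaction energies, with the geometry's own level at the head of the list. That level yields a reaction energy in electronic energy between the separate, relaxed molecules of the two sides at B3LYP-D3(BJ)/def2-SVP in the gas phase that comes to -80.7 kcal/mol. Next stands a reaction energy in electronic energy between the separate, relaxed molecules of the two sides at B3LYP/6-31G(d)//B3LYP-D3(BJ)/def2-SVP in the gas phase that comes to -75.5 kcal/mol. The last of the three is a reaction energy in electronic energy between the separate, relaxed molecules of the two sides at B3LYP-D3(BJ)/def2-TZVP//B3LYP-D3(BJ)/def2-SVP in the gas phase that comes to -71.0 kcal/mol.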